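`[Rh+2:3]<-1<-2<-3<-4([O:6]C(C)=[O:1])(<-[c]5([c]4(C)[c]1(C)[c-]2([c]53C)C)C)<-[n:5]1c(CNc2c(cc(cc2)F)C)cc(cc1-c1ccnc[cH:4]1)C(O)=O`

Next to Rh3 lies N5 of a pyridine ring, which also bears an aminomethyl arm, a carboxylic acid and a second pyridine ring holding C4 and H4: `[Rh+2:3]<-1<-2<-3<-4([O:6]C(C)=[O:1])(<-[c]5([c]4(C)[c]1(C)[c-]2([c]53C)C)C)<-[n:5]1c(CNc2c(cc(cc2)F)C)cc(cc1-c1ccnc[cH:4]1)C(O)=O>>[Rh+2:3]<-1<-2<-3<-45(<-[O:6]=C([OH:1])C)(<-[c]6([c]4(C)[c]1(C)[c-]2([c]36C)C)C)<-[n:5]1c(CNc2c(cc(cc2)F)C)cc(C(=O)O)cc1-c1[c:4]5cncc1`. What happens here is a carbon-hydrogen cleavage at rhodium in which a bound carboxylate takes the hydrogen. At the start Rh3 bears pentamethylcyclopentadienyl and acetate. Behind both geometries and energies stands a neural network potential named OrbMol v2. At the start C4 touches Rh3, a contact that is not drawn. As drawn, Rh3-C4 and H4-O1 form, and C4-H4 breaks. The system holds one positive charge, with no counterion.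

The forecaster had the structures, the kind of step and a remark on the starting form, and no number. The forecaster reasoned that the ring of methylated carbons kept rhodium rich enough in electrons to hold the arene yet left it cationic and electrophilic, while the anchoring pyridine nitrogen let the new metal-carbon bond close a metallacycle with little strain. With the arene already in contact and the acetate held through one oxygen, much of the cost seemed paid, leaving only a short shift of the hydrogen through a cyclic arrangement, and a low step was anticipated. The electron-poor pyridyl ring made that hydrogen fairly acidic, though weaker donation from the arene to the metal seemed to offset part of the gain. Acetic acid stayed on the metal through its carbonyl oxygen, and a strong bond from rhodium to an electron-poor aryl carbon pointed to a moderately downhill step. The forecaster pictured a saddle point fairly late in metal-carbon contact, with the proton roughly midway but still nearer carbon.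

OrbMol v2 was fitted to ωB97M-V/def2-TZVPD; a small network taught at that level on similar steps corrected its electronic energies. Electronic energies contain no zero-point energy, and a hydrogen moves in this step. The measure is gas-phase electronic energy, from the first minimum. The calculation shows a 7.4 kcal/mol barrier. A single initial conformer lies behind the barrier. The barrier starts from the form with one free carboxylate arm, not from the chelate. The guess of 7.0 kcal/mol for the barrier lay 0.4 kcal/mol too low. The step ends 6.1 kcal/mol below its start. For the end minus the start the guess was -6.0 kcal/mol, 0.1 kcal/mol too high.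

At the outset Rh3-C4 is 2.60 Å, at the top 2.21 Å, at the finish 2.04 Å. The guess for Rh3-C4 in the transition state, 2.19 Å, lay 0.02 Å too short. At the outset C4-H4 is 1.09 Å, at the top 1.33 Å. For C4-H4 at the saddle the guess came to 1.35 Å, 0.02 Å too long. H4-O1 is 1.32 Å at the top and 0.98 Å at the finish. The angle C4-H4-O1 is 167° at the top. At the finish, acetic acid sits on the metal through its carbonyl oxygen, O6. At the outset Rh3-O6 is 2.05 Å, at the top 2.11 Å, at the finish 2.18 Å. The new ring holds Rh3, C4 and N5, with the two pyridine rings joining them. At the top the angle N5-Rh3-C4 is 77°, at the finish 78°. At the top the angle O6-Rh3-C4 comes to 100°.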